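A: On seeing `C[c:7]1[n:6][n:4][n:2](-c2ccc(-c3ccoc3)cc2)[n:5]1>>C[C:7]#[N+:5][N-:2]c1ccc(-c2ccoc2)cc1.[N:6]#[N:4]`, the forecaster thought of a ring that would shed N4 and N6 as dinitrogen. As drawn, from left to right, this step is a loss of dinitrogen from a 2,5-disubstituted tetrazole to a nitrile imine.

B: What exactly is drawn?

A: The ring has five atoms: C7, N6, N4, N2 and N5. C7 bears a methyl group, and N2 bears a phenyl ring that carries a furyl group. C7-N6 and N2-N4 break. C7, N5 and N2 remain in the open chain of `CC#[N+][N-]c1ccc(-c2ccoc2)cc1`, and `N#N` leaves.

B: What did that suggest about the energy of the step?

A: The forecaster reasoned that opening the ring would cost its stabilisation. The forecaster pictured the fragment left behind as a high-energy dipole. The forecaster concluded that the step would cost energy overall and that the transition state would therefore lie late.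

B: Would the substituents not help?

A: They should help somewhat, in the forecaster's view. The forecaster argued that the aryl group would spread the charge developing on N2 through the phenyl and furyl rings. It reasoned that the methyl group would give the triply bonded end some mild support. It judged that neither would make up for the lost stabilisation of the ring.

B: And the two breaking bonds? Would they stretch evenly?

A: The forecaster expected both to be stretched at the transition state. It argued that carbon would give up its bond readily as C7 moved toward a linear, triply bonded geometry. It expected N2-N4 to keep some help from conjugation with the aryl group. C7-N6 should therefore be the longer of the two.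

B: How high is the climb, then?

A: Unless something else is named, an energy here is an electronic energy at ωB97M-V/def2-TZVP on geometries from B3LYP-D3(BJ)/def2-SVP in the gas phase, and a barrier is counted from the minimum at the reactant end of the path. The calculation gives a barrier of 46.9 kcal/mol in electronic energy above the minimum at the reactant end of the path at ωB97M-V/def2-TZVP//B3LYP-D3(BJ)/def2-SVP in the gas phase. The blind forecast of 42.0 kcal/mol for the barrier in electronic energy above the minimum at the reactant end of the path at ωB97M-V/def2-TZVP//B3LYP-D3(BJ)/def2-SVP in the gas phase came out 4.9 kcal/mol too low.

B: And the full step?

A: For that, the computed path has a reaction energy in electronic energy between the minima at the two ends of the path at ωB97M-V/def2-TZVP//B3LYP-D3(BJ)/def2-SVP in the gas phase that comes to 20.5 kcal/mol.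

B: Now the two breaking bonds.

A: The optimised structures have C7-N6 measuring 1.36 Å at the reactant end of the path and C7-N6 measuring 1.78 Å at the transition state. The forecast of 2.05 Å for C7-N6 came out 0.27 Å too long. The same two structures have N2-N4 measuring 1.33 Å at the reactant end of the path and N2-N4 measuring 2.19 Å at the transition state. The forecast of 1.95 Å for N2-N4 came out 0.24 Å too short.

B: What is happening inside the two fragments at the saddle point?

A: The bond orders are of Wiberg's kind, in the IAO basis and the charges are IAO charges, at B3LYP-D3(BJ)/def2-SVP. The departing pair shows N4-N6 with a bond order of 2.51 at the transition state, and the open chain has C7-N5 with a bond order of 1.90.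

B: And the charges on the atoms that carry the substituents?

A: The aryl-bearing nitrogen shows a charge of 0.15 e on N2 at the reactant end of the path and a charge of -0.18 e on N2 at the transition state. The methyl-bearing carbon shows a charge of 0.19 e on C7 at the reactant end of the path and a charge of 0.12 e on C7 at the transition state.

B: What about the breaking bonds in terms of bond order?

A: The calculation has C7-N6 with a bond order of 0.54 and N2-N4 with a bond order of 0.30.

B: How does the path run?

A: The path has a single stage, and along the path C7-N6 lags behind N2-N4.

B: How far have the breaking bonds come at the saddle point?

A: C7-N6 has made 60% of its change in bond order at the transition state, and N2-N4 has made 76% of its change in bond order. The two breaking bonds have made 68% of their change in bond order on average. The blind forecast that the transition state would be late holds: the saddle point is late.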